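Start with what you can read off the drawing, the groups on and next to the reacting atoms: `O=[N+]([O-])c1ccc(/[N:5]=[CH:1]/[CH:7]=[CH:6]\[CH3:9])cc1>>O=[N+]([O-])c1ccc([NH:5]/[CH:1]=[CH:7]\[CH:6]=[CH2:9])cc1`. As drawn, from left to right, this step is a [1,5] sigmatropic shift of hydrogen from a methyl group, cis to the imine carbon and facing the lone pair of nitrogen, to the nitrogen of a 1-azadiene, giving a dienamine. What does N5 carry in the reactant? It carries a benzene ring with a nitro group in the para position, and a double bond joins it to C1. C1 bears one hydrogen and links to C7. C7 and C6 share a double bond and bear one hydrogen each. And at the end of the chain? There C9 bears three hydrogens, one of them H9. The chain from C9 to N5 runs through C6, C7 and C1: three carbons lie between the atom that loses H9 and the atom that gains it. Which bonds change in this step? H9-C9 breaks and H9-N5 forms. C1-N5 drops to a single bond, C7-C1 rises to a double bond, C6-C7 drops to a single bond, and C9-C6 rises to a double bond. What is new in the product? N5 now bears a hydrogen beside the ring and C1, and C9 is a methylene end with two hydrogens. One level throughout, B3LYP-D3(BJ)/def2-SVP, geometries and harmonic frequencies included; 298.15 K, an ideal gas at 1 atm; in this class one molecule passes through the saddle point; each barrier is taken from the reactant at its lowest located minimum. Zero-point energy, thermal enthalpy and entropy all change on the way up; the first two changes, and minus the temperature times the third, make the electronic barrier a free energy of activation. This step's barrier is 24.5 kcal/mol in electronic energy and 23.4 kcal/mol in free energy: a correction of -1.1 kcal/mol. Four in five of 193 counted steps of the class show a correction from -2.2 kcal/mol to -1.2 kcal/mol, median -1.8 kcal/mol; this step's correction lies over that range. For a further step of the class: its electronic barrier less 1.8 kcal/mol, margin 0.6 kcal/mol: enough in at least four of five counted steps. Here: 24.5 kcal/mol less 1.8 kcal/mol leaves 22.7 kcal/mol, against 23.4 kcal/mol computed: 0.7 kcal/mol apart, outside the margin.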